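The bonds to be made and broken can be read by their atom labels from `CC(=O)O/[CH:5]=[CH:3]/[CH:8]=[CH:9]/C.FC(F)[CH:2]=[O:4]>>CC(=O)O[C@H:5]1[CH:3]=[CH:8][C@@H:9](C)[C@@H:2](C(F)F)[O:4]1`. C9-C2 forms and C5-O4 forms. C2-O4 drops to a single bond, and C3-C5 and C9-C8 each drop to a single bond, while C8-C3 rises to a double bond. In the diene `C/[CH:9]=[CH:8]/[CH:3]=[CH:5]/OC(C)=O`, the chain runs C5, C3, C8, C9, with the acetyloxy group on C5 and a methyl group on C9. The heterodienophile `[O:4]=[CH:2]C(F)F` carries the difluoromethyl group on C2. The product contains a six-membered ring of C5, C3, C8, C9, C2 and O4. As drawn, from left to right, this step is a hetero-Diels-Alder reaction of a diene with a heterodienophile.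

At the saddle point of this step the reacting atoms form a ring of six atoms, and the arrangement is endo, with difluoromethyl as the reference group. The saddle point and the minima on both sides were optimised at B3LYP-D3(BJ)/def2-SVP, in gas phase; every other level here is a single point on those geometries. How high is the barrier at the geometry's own level, what does each other level give for this saddle point, and how far does each value lie from the first?

For the energies, unless something else is named, an energy here is an electronic energy at B3LYP-D3(BJ)/def2-SVP in the gas phase and a barrier is counted from the separated molecules. The calculation assigns the step a barrier of 8.9 kcal/mol above the separated molecules, in electronic energy at B3LYP-D3(BJ)/def2-SVP in the gas phase. A change of basis set alone leaves the step with a barrier of 9.2 kcal/mol above the separated molecules, in electronic energy at B3LYP-D3(BJ)/6-31G(d)//B3LYP-D3(BJ)/def2-SVP in the gas phase. Keeping the basis set of the geometry and changing the functional yields a barrier of 7.2 kcal/mol above the separated molecules, in electronic energy at PBE0-D3(BJ)/def2-SVP//B3LYP-D3(BJ)/def2-SVP in the gas phase. A third functional with a third basis set brings a barrier of 13.1 kcal/mol above the separated molecules, in electronic energy at M06-2X/6-311+G(d,p)//B3LYP-D3(BJ)/def2-SVP in the gas phase. The last two levels share one basis set. The first of them assigns a barrier of 15.2 kcal/mol above the separated molecules, in electronic energy at ωB97M-V/def2-TZVP//B3LYP-D3(BJ)/def2-SVP in the gas phase. The second arrives at a barrier of 17.6 kcal/mol above the separated molecules, in electronic energy at ωB97X-D/def2-TZVP//B3LYP-D3(BJ)/def2-SVP in the gas phase.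

Now the reaction energies. The step starts from a -35.1 kcal/mol reaction energy between the separate, relaxed molecules of the two sides, in electronic energy at B3LYP-D3(BJ)/def2-SVP in the gas phase. The change of basis set alone brings a -35.0 kcal/mol reaction energy between the separate, relaxed molecules of the two sides, in electronic energy at B3LYP-D3(BJ)/6-31G(d)//B3LYP-D3(BJ)/def2-SVP in the gas phase. The next level yields a -42.8 kcal/mol reaction energy between the separate, relaxed molecules of the two sides, in electronic energy at PBE0-D3(BJ)/def2-SVP//B3LYP-D3(BJ)/def2-SVP in the gas phase. The third functional comes with a -37.6 kcal/mol reaction energy between the separate, relaxed molecules of the two sides, in electronic energy at M06-2X/6-311+G(d,p)//B3LYP-D3(BJ)/def2-SVP in the gas phase. The pair sharing one basis set gives a -35.5 kcal/mol reaction energy between the separate, relaxed molecules of the two sides, in electronic energy at ωB97M-V/def2-TZVP//B3LYP-D3(BJ)/def2-SVP in the gas phase. Its second member yields a -31.6 kcal/mol reaction energy between the separate, relaxed molecules of the two sides, in electronic energy at ωB97X-D/def2-TZVP//B3LYP-D3(BJ)/def2-SVP in the gas phase.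

What remains is the distance of each barrier from the geometry's own value. The change of basis set comes first: going from B3LYP-D3(BJ)/def2-SVP to B3LYP-D3(BJ)/6-31G(d)//B3LYP-D3(BJ)/def2-SVP, in electronic energy in the gas phase, moves the barrier, counted from the separated molecules, by 0.3 kcal/mol: the two values count as about the same. The change of functional on the basis set of the geometry is next: going from B3LYP-D3(BJ)/def2-SVP to PBE0-D3(BJ)/def2-SVP//B3LYP-D3(BJ)/def2-SVP, in electronic energy in the gas phase, lowers the barrier, counted from the separated molecules, by 1.7 kcal/mol. The third functional with its third basis set stands here: going from B3LYP-D3(BJ)/def2-SVP to M06-2X/6-311+G(d,p)//B3LYP-D3(BJ)/def2-SVP, in electronic energy in the gas phase, raises the barrier, counted from the separated molecules, by 4.2 kcal/mol. For the first of the pair sharing one basis set, going from B3LYP-D3(BJ)/def2-SVP to ωB97M-V/def2-TZVP//B3LYP-D3(BJ)/def2-SVP, in electronic energy in the gas phase, raises the barrier, counted from the separated molecules, by 6.3 kcal/mol. For the second, going from B3LYP-D3(BJ)/def2-SVP to ωB97X-D/def2-TZVP//B3LYP-D3(BJ)/def2-SVP, in electronic energy in the gas phase, raises the barrier, counted from the separated molecules, by 8.7 kcal/mol.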